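`[CH:6]#[N+:3][O-:4].[CH2:8]=[O:1]`

At the transition state the reacting atoms form a ring of five atoms, C6, N3, O4, C8 and O1, taken in that sequence around the ring. The reaction as drawn is `[CH:6]#[N+:3][O-:4].[CH2:8]=[O:1]>>[CH:6]1=[N:3][O:4][CH2:8][O:1]1`. The step drawn here, read from left to right, is a 1,3-dipolar cycloaddition of a nitrile oxide to a carbonyl group.

The nitrile oxide on the left is a chain of three heavy atoms. C6 carries one hydrogen and is joined by a triple bond to N3, which bears a positive formal charge, and N3 is joined by a single bond to O4, which bears a negative one. The carbonyl partner has two heavy atoms: C8, a methylene end, joined by a double bond to O1. On the right no atom bears a formal charge, and C6, N3, O4, C8 and O1 are joined in a ring of five atoms.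

Two bonds form, C6-O1 and O4-C8. C6-N3 is drawn triple on the left and double on the right. O1-C8 drops to a single bond. N3-O4 is drawn single on both sides.

To follow the path from the two molecules to the ring, one convention comes in: energies are given in electronic energy at B3LYP-D3(BJ)/def2-SVP in the gas phase, unless something else is named, and a barrier is counted from the complex of the two partners. For the bonds in the ring, by bond order is meant the Wiberg bond order in the IAO basis. The path has a single stage.

Take the two pairs, C6 with O1 and O4 with C8: how far apart do they stand on the climb, and at what energy? At 26% of the stretch of the path in which the bonds change the electronic energy at B3LYP-D3(BJ)/def2-SVP in the gas phase is 14.0 kcal/mol above the complex of the two partners, with C6-O1 at 2.14 Å (bond order 0.16), O4-C8 at 2.24 Å (0.20).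

Where does the transition state lie? The transition state comes at 41% of the stretch of the path in which the bonds change.

How high does it stand? The calculation finds a barrier in electronic energy above the complex of the two partners at B3LYP-D3(BJ)/def2-SVP in the gas phase that comes to 16.6 kcal/mol. Alongside it stands a barrier in electronic energy above the complex of the two partners at ωB97M-V/def2-TZVP//B3LYP-D3(BJ)/def2-SVP in the gas phase that comes to 17.3 kcal/mol.

How far have the bond changes come at that saddle point? Judged by how far the bond changes have come at the transition state, 31% on average (under 40% early, over 60% late), the transition state is early; the per cent of the stretch says where it lies on the way, which is another measure.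

The pairs C6 with O1 and O4 with C8 remain the ones to watch on the way down. What lengths and bond orders do C6-O1 and O4-C8 reach on that side of the barrier? At 99% of the stretch of the path in which the bonds change the electronic energy at B3LYP-D3(BJ)/def2-SVP in the gas phase is 26.7 kcal/mol below the complex of the two partners, with C6-O1 at 1.38 Å (bond order 1.02), O4-C8 at 1.54 Å (0.89). The point at 99% of that stretch is not the path's end: its energy stands 3.4 kcal/mol above the minimum at the product end of the path. The step has a reaction energy of -30.1 kcal/mol in electronic energy between the minima at the two ends of the path at B3LYP-D3(BJ)/def2-SVP in the gas phase.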